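How high is the barrier of the step `[CH:8]#[N+:7][CH2-:5].C[C:9](C)=[CH:1]C1CCC1>>C[C:9]1(C)[CH2:5][N:7]=[CH:8][C@H:1]1C1CCC1`, and what does its transition state look like? The forecaster could see the structures, the level, the medium and the bonds that change, and it could see no number from the calculation. The step drawn here, read from left to right, is a 1,3-dipolar cycloaddition of a nitrile ylide to an alkene. Partner A is `[CH:8]#[N+:7][CH2-:5]`, which bears C5, N7 and C8, and partner B is `C[C:9](C)=[CH:1]C1CCC1`, which bears C1 and C9.

Read off the drawing, C5 is a methylene end with a formal negative charge, N7 carries a formal positive charge, and C8 is the carbon end bearing one hydrogen. In partner B a double bond joins C9 and C1. C9 bears two methyl groups, while C1 bears one hydrogen and the cyclobutyl ring. Two new carbon-carbon bonds form, C8-C1 and C5-C9, while C1-C9 drops to a single bond and N7-C8 drops from a triple to a double bond. The product holds a five-membered ring with one nitrogen in it.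

The forecaster reasoned that the unsubstituted partner A would be very reactive. It thought that C8 would be the electrophilic end, probably mistakenly, since that carbon is usually taken as the nucleophilic end of this nitrile ylide, and it thought that partner B would be electron-rich. On that basis the forecaster expected the main interaction to run from partner B toward C8. It reasoned that C1 would be the readier carbon for that contact because the two methyl groups would get in the way at C9. The forecaster concluded that C8-C1 should be the more advanced bond at the transition state and that C5-C9 should stay long. The forecaster expected an early transition state because it judged partner A very reactive and the addition strongly exothermic. The forecaster reasoned that dispersion would stabilise the complex of the two partners and that the methyl groups on C9 would add to the climb from it. The forecaster guessed a value for the barrier and for each of the two lengths.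

The question now moves from the drawing to the saddle point. The optimised structure has C8-C1 at 2.41 Å at the transition state. The forecast of 2.15 Å for C8-C1 was 0.26 Å too short. At the opposite end of partner A, the calculation places C5-C9 at 2.44 Å. The forecast of 2.45 Å for C5-C9 was 0.01 Å too long, which counts as a hit. For scale, the closed ring has C8-C1 at 1.52 Å at the product end of the path and C5-C9 at 1.56 Å.

How far has bonding come at the saddle point? Charges are IAO charges and bond orders are Wiberg bond orders in the IAO basis, at B3LYP-D3(BJ)/def2-SVP. The two new links show a C8-C1 bond order of 0.25 at the transition state and a C5-C9 bond order of 0.24. Inside the partners, the same structure carries a C1-C9 bond order of 1.60 and an N7-C5 bond order of 1.44. On average the two forming bonds stand at 25% of their change in bond order, and the blind forecast that the transition state would be early holds: the transition state is early. Along the path the bonds change in one stage, and along the path C5-C9 and C8-C1 change together.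

The energy remains to be answered. Unless the sentence names something else, read every energy as electronic energy at ωB97M-V/def2-TZVP on geometries from B3LYP-D3(BJ)/def2-SVP in the gas phase and every barrier as measured from the complex of the two partners. The closure of the ring comes with a reaction energy that comes to -70.8 kcal/mol between the minima at the two ends of the path, in electronic energy at ωB97M-V/def2-TZVP//B3LYP-D3(BJ)/def2-SVP in the gas phase. The path to the ring passes over a barrier that comes to 14.8 kcal/mol above the complex of the two partners, in electronic energy at ωB97M-V/def2-TZVP//B3LYP-D3(BJ)/def2-SVP in the gas phase. The blind forecast of 9.0 kcal/mol for the barrier in electronic energy above the complex of the two partners at ωB97M-V/def2-TZVP//B3LYP-D3(BJ)/def2-SVP in the gas phase was 5.8 kcal/mol too low.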